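Which molecule pays for the climb in this step, the alkyne or the borane? The reaction as drawn is `COC(=O)c1ccc([C:2]#[CH:9])cc1.C1CO[BH:3]O1>>COC(=O)c1ccc([C:2](=[CH2:9])[B:3]2OCCO2)cc1`. The step drawn here, read from left to right, is a hydroboration of an alkyne by a free monomeric borane, boron and hydrogen adding to one side over four centres. Partner A is `[CH:9]#[C:2]c1ccc(C(=O)OC)cc1`, which bears C2 and C9, and partner B is `[BH:3]1OCCO1`, which bears B3 and H3.

Start with the drawing. C2 carries the benzene ring, and the ester group stands on the opposite corner of that ring. C9 is the end carbon of the alkyne and keeps its own hydrogen. B3 belongs to a five-membered ring with two oxygens and a two-carbon bridge, and it holds H3. Two bonds form, C2-B3 and C9-H3, and B3-H3 breaks. So boron lands on the carbon that bears the ring, and the hydrogen from boron crosses to the end carbon. How long are these three bonds at the transition state, and how far has each one come?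

The optimised structure has 1.78 Å for C2-B3 and 1.61 Å for C9-H3 and 1.28 Å for B3-H3 at the transition state. To judge progress, charges are IAO charges and bond orders are Wiberg bond orders in the IAO basis, at B3LYP-D3(BJ)/def2-SVP. C2-B3 stands at 50% of its change in bond order at the transition state, while C9-H3 stands at 22% of its change in bond order. B3-H3 stands at 37% of its change in bond order. Of the two new bonds, C2-B3 is further along than C9-H3 at the transition state.

What is moving at the saddle point? The structure has a single imaginary frequency of 692i cm-1, and of the stretching of the three forming and breaking bonds in the imaginary mode, C9-H3 makes up 81%. The path has a single stage, and this is an early transition state.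

How high is the pass? Here the level is ωB97M-V/def2-TZVP//B3LYP-D3(BJ)/def2-SVP in the gas phase, energies are told in electronic energy and a barrier is measured from the separated molecules, save where something else is named. The calculation gives a barrier of 34.1 kcal/mol at ωB97M-V/def2-TZVP//B3LYP-D3(BJ)/def2-SVP in the gas phase, in electronic energy, above the separated molecules.

Which molecule pays for it? The electronic distortion energy of partner B at B3LYP-D3(BJ)/def2-SVP in the gas phase, 26.3 kcal/mol, is larger than that of partner A, 7.4 kcal/mol. The distorted partners then meet with an electronic interaction energy of -3.1 kcal/mol between the two distorted partners at the transition state at B3LYP-D3(BJ)/def2-SVP in the gas phase.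

Which pair of frontier orbitals lies closer in energy? The gap from the HOMO of partner B to the LUMO of partner A at B3LYP-D3(BJ)/def2-SVP, 5.9 eV, is smaller than the gap from the HOMO of partner A to the LUMO of partner B at B3LYP-D3(BJ)/def2-SVP, 7.6 eV.

Where does the step end? The path closes with a reaction energy of -48.2 kcal/mol at ωB97M-V/def2-TZVP//B3LYP-D3(BJ)/def2-SVP in the gas phase, in electronic energy, between the separate, relaxed molecules of the two sides.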